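Trust the drawing alone for now: `[CH2:7]=[CH2:10].C1CCC([C:8](=[O:6])[O:3][OH:5])C1>>[CH2:7]1[CH2:10][O:5]1.C1CCC([C:8]([OH:6])=[O:3])C1`. Three bonds have to form, C7-O5, C10-O5 and H5-O6, and two have to break, O5-H5 and O5-O3. The step drawn here, read from left to right, is an epoxidation of an alkene by a peracid (the Prilezhaev reaction). The alkene `[CH2:7]=[CH2:10]` supplies C7 and C10, joined by a double bond. The peracid `[O:6]=[C:8]([O:3][OH:5])C1CCCC1` has a ring of five carbons. On its chain, C8 holds O6 by a double bond and O3 by a single bond, O3 is tied to O5, and O5 carries H5. Read the right-hand side with the same care: O5 now bridges C7 and C10, the former H5 sits on O6, and O3 stays on C8. As drawn, C7-C10 drops to a single bond, C8-O6 drops to a single bond, and O3-C8 rises to a double bond. So O5 leaves the peracid for the alkene, while H5 only moves across to O6. The timing of these changes and the cost of them are still open.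

The yardstick for the bonds needs stating: the bond orders are of Wiberg's kind, in the IAO basis. The energies need one too: unless something else is named, barriers are counted from the complex of the two partners and given in electronic energy, in the gas phase, at B3LYP-D3(BJ)/def2-SVP. Take O5 and its contacts to C7, C10 and O3, and keep an eye on H5: the point at 26% of the stretch of the path in which the bonds change has an electronic energy at B3LYP-D3(BJ)/def2-SVP in the gas phase of 16.3 kcal/mol above the complex of the two partners, with 2.23 Å for C7-O5 (bond order 0.15), 2.24 Å for C10-O5 (0.15), 1.64 Å for H5-O6 (0.14), 1.00 Å for O5-H5 (0.72), 1.65 Å for O5-O3 (0.75).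

Where on the way is the top of the barrier? The transition state is reached at 48% of the stretch of the path in which the bonds change. How high is it? The calculation gives a barrier that comes to 20.7 kcal/mol above the complex of the two partners, in electronic energy at B3LYP-D3(BJ)/def2-SVP in the gas phase. Beside it stands a barrier that comes to 30.1 kcal/mol above the complex of the two partners, in electronic energy at ωB97M-V/def2-TZVP//B3LYP-D3(BJ)/def2-SVP in the gas phase. How far have the breaking and forming bonds moved at that top? At the transition state the several forming and breaking bonds stand, on average, at 31% of their change in bond order; under 40% counts as early and over 60% as late, so it is early; the per cent of the stretch measures something else, the place on the way. Is C7-O5 or H5-O6 the one further along there? At the transition state, H5-O6 is less advanced than C7-O5. And O5-O3 against H5-O6? At the transition state, H5-O6 is less advanced than O5-O3.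

Do the bonds change together or one after the other? Along the path C7-O5 and C10-O5 change together, and along the path H5-O6 and O5-H5 change together. What of O5-O3 against O5-H5 along the path? Along the path O5-O3 changes before O5-H5. The path has a single stage. How soon does O5-O3 give way? O5-O3 has made half of its change by 49% of the stretch of the path in which the bonds change. And the new bond H5-O6? H5-O6 has made half of its change by 80% of that stretch.

Has H5 truly crossed to O6, and is O3 really gone from O5? The point at 98% of the stretch of the path in which the bonds change has an electronic energy at B3LYP-D3(BJ)/def2-SVP in the gas phase of 21.4 kcal/mol below the complex of the two partners, with 1.60 Å for C7-O5 (bond order 0.87), 1.62 Å for C10-O5 (0.87), 1.01 Å for H5-O6 (0.68), 1.55 Å for O5-H5 (0.18), 2.25 Å for O5-O3 (0.04). From the point at 98% of that stretch the energy has 34.5 kcal/mol yet to fall to the minimum at the product end of the path. The step has a -55.9 kcal/mol reaction energy between the minima at the two ends of the path, in electronic energy at B3LYP-D3(BJ)/def2-SVP in the gas phase.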